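The forecaster saw two drawn structures, the list of bonds that change, and the method to be used. It saw no energy, no geometry and no bond order. The reactant is `C[C:7]1=[C:5](O)[C:4](=O)[C@@H:6](O)C1`, a five-membered carbon ring. In it C4 is a carbonyl carbon, C5 bears a hydroxyl group, C7 bears a methyl group, and C6 bears a hydroxyl group and a hydrogen. The product is `C[C@@:7]1([C:5](O)=[C:4]=O)C[C@@H:6]1O`.

What has to happen can be read from the drawings. C6-C4 breaks and C6-C7 forms, so C6 moves from the carbonyl carbon to the methyl-bearing carbon. A three-membered ring made of C6, C7 and the methylene carbon results. C5 and C4 end up outside the ring as a ketene unit attached to C7. The reacting atoms C4, C5, C7 and C6 make a ring of four at the transition state.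

Where along the path would the transition state lie? The forecaster reasoned that a small ring and a cumulated ketene are both costly to make. It thought that the conjugation of the hydroxy-enone would be given up as well. The step should therefore cost a great deal of energy, and the forecaster concluded that the transition state would be late.

How long would the two bonds be there? The forecaster pictured a three-membered ring close to completion. It expected C6-C4 to be already stretched, and it expected C6-C7 to be the shorter of the two distances.

How high would the barrier be? The forecaster argued that the bond shift, the small ring and the lost conjugation should all add to the cost. It guessed a high value on those grounds.

Now the geometry that the calculation gives. The saddle point has a single imaginary frequency of 417i cm-1, and the path has a single stage. It shows lengths of 2.06 Å for C6-C7 and 2.32 Å for C6-C4 at the transition state. For comparison, the calculation puts C6-C4 at 1.52 Å at the reactant end of the path and C6-C7 at 1.52 Å at the product end of the path.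

How far has each bond changed? A convention comes in here: charges are IAO charges and bond orders are Wiberg bond orders in the IAO basis, at B3LYP-D3(BJ)/def2-SVP. By that measure C6-C7 stands at 46% of its change in bond order at the transition state, and C6-C4 stands at 73% of its change in bond order. The calculation adds that on average the two forming and breaking bonds stand at 59% of their change in bond order.

What moves in the imaginary mode? According to the calculation, of the stretching of the two forming and breaking bonds in the imaginary mode, C6-C4 makes up 91%.

The energies need a convention too: energies are given in electronic energy at ωB97M-V/def2-TZVP//B3LYP-D3(BJ)/def2-SVP in the gas phase, unless something else is named, and a barrier is counted from the minimum at the reactant end of the path. The calculation gives a reaction energy of 51.2 kcal/mol in electronic energy between the minima at the two ends of the path at ωB97M-V/def2-TZVP//B3LYP-D3(BJ)/def2-SVP in the gas phase. For the climb, on this one geometry the barrier in electronic energy above the minimum at the reactant end of the path in the gas phase comes to 84.5 kcal/mol at B3LYP-D3(BJ)/def2-SVP, 88.2 kcal/mol at M06-2X/def2-TZVP and 90.0 kcal/mol at ωB97M-V/def2-TZVP.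

The verdicts come item by item. On the position of the transition state: the blind forecast that the transition state would be late does not hold: the transition state is central. On the forming bond: the blind forecast of 2.05 Å for C6-C7 at the transition state came out 0.01 Å too short, which counts as a hit. On the breaking bond: the forecast of 2.15 Å for C6-C4 came out 0.17 Å too short. On the barrier: the blind forecast of 55.0 kcal/mol for the barrier in electronic energy above the minimum at the reactant end of the path at ωB97M-V/def2-TZVP//B3LYP-D3(BJ)/def2-SVP in the gas phase came out 35.0 kcal/mol too low.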